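Methyl groups and one trimethylsilylmethyl group are what sit at the reacting atoms in `C[Si](C)(C)C/[N:5]=[C:6](\C)[O:3][C:8](C)=O>>C[Si](C)(C)C[N:5]([C:8](C)=O)[C:6](C)=[O:3]`. The step drawn here, read from left to right, is a Mumm rearrangement. The reactant is an open chain with no ring in it. N5 carries the trimethylsilylmethyl group, whose methylene carbon stands between N5 and the silicon atom, and N5 is joined to C6 by a double bond. C6 bears a methyl group and a single bond to O3. O3 links C6 to C8, and C8 is the carbon of an acetyl group: it bears a methyl group and a carbonyl oxygen. That carbonyl oxygen carries no label, and it stays doubly bonded to C8 on both sides of the arrow. O3 therefore bridges two carbons, each with a methyl group on it, while N5 stands at the far end of the chain from C8 with C6 and O3 between them. The silicon atom bears three methyl groups and lies one atom away from N5; none of its bonds changes. Reactant and product are isomers, and one molecule enters the step. One bond forms and one breaks: N5-C8 forms and O3-C8 breaks. The acetyl group passes from oxygen to nitrogen. C6-O3 rises to a double bond, and C6-N5 drops to a single bond. In the product, an open-chain imide, N5 bears two acetyl groups and the trimethylsilylmethyl group, and O3 is the carbonyl oxygen of C6. Counted from the reactant at its lowest located minimum: electronic energies, gas phase, geometries from B3LYP-D3(BJ)/def2-SVP throughout. 19.4 kcal/mol at B3LYP/def2-SVP, 19.0 kcal/mol at B3LYP-D3(BJ)/def2-SVP: this step's barrier moves by -0.4 kcal/mol between the two. Its class, 52 steps computed alike, has a median of -0.9 kcal/mol for that change, with eight of ten from -1.8 kcal/mol to +0.3 kcal/mol: this step lies inside that span. Add the class's median to a barrier at B3LYP/def2-SVP: in eight of ten or more of these steps the sum lay within 1.2 kcal/mol of the barrier at B3LYP-D3(BJ)/def2-SVP; on a next step of the class allow for as much. On this step itself 19.4 kcal/mol with the median added gives 18.5 kcal/mol, 0.5 kcal/mol from the 19.0 kcal/mol at B3LYP-D3(BJ)/def2-SVP: within that allowance; taken as it is, the barrier at B3LYP/def2-SVP misses that at B3LYP-D3(BJ)/def2-SVP by 0.4 kcal/mol; this step is one of the 52 steps counted.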